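`O=[N+:9]([O-])[C@@H:5](c1cccnc1)[C:1](=[O:3])[O-:7]`

Take the left side of the reaction first, and read it atom by atom. C5 is the carbon to watch. It carries one hydrogen and three groups. One is the nitro group, joined through N9, which bears a formal plus charge beside an oxygen with a minus charge. One is the carboxylate, with C1 joined to C5, O3 drawn double to C1 and O7 drawn single with a minus charge. The third is a pyridine ring. That ring has six atoms, one of them nitrogen, and it stands unchanged on both sides of the arrow. Here is the whole reaction with its labels: `O=[N+:9]([O-])[C@@H:5](c1cccnc1)[C:1](=[O:3])[O-:7]>>[O:3]=[C:1]=[O:7].[O-][N+:9]([O-])=[CH:5]c1cccnc1`. As drawn, from left to right, this step is a loss of carbon dioxide from a nitroacetate anion.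

Now read the bonds. C1-C5 breaks, and it is the one bond in the drawing that breaks. On the right, C1 has two double bonds to oxygen, so O7-C1 rises to a double bond. C5 keeps its hydrogen and its ring, and C5-N9 rises to a double bond. N9 now carries two oxygens with a minus charge each. The drawing marks C5 as a stereocentre on the left, and on the right that mark is gone. The rest is open, and you and I will take it one question at a time.

Before we walk the path, a word on how to read it: unless the sentence names something else, read every energy as electronic energy at B3LYP-D3(BJ)/ma-def2-SVP (with p functions on hydrogen) in a conductor-like polarizable continuum model of water and every barrier as measured from the minimum at the reactant end of the path; the geometries were optimised in that medium too. Also, by bond order is meant the Wiberg bond order in the IAO basis. The path runs in one stage.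

At which point of the stretch has C1-C5 changed by half? C1-C5 is half changed at 47% of the stretch of the path in which the bonds change. Keep your eye on C1-C5 at the next point: once 48% of the stretch of the path in which the bonds change lies behind, the electronic energy at B3LYP-D3(BJ)/ma-def2-SVP (with p functions on hydrogen) in a conductor-like polarizable continuum model of water has come to 10.4 kcal/mol above the minimum at the reactant end of the path; C1-C5 measures 2.03 Å (bond order 0.41).

Where does the transition state lie? The transition state lies at 59% of the stretch of the path in which the bonds change.

How high does that transition state stand? The calculation gives a 10.8 kcal/mol barrier at B3LYP-D3(BJ)/ma-def2-SVP (with p functions on hydrogen) in a conductor-like polarizable continuum model of water, in electronic energy, above the minimum at the reactant end of the path, and right beside it stands a 15.6 kcal/mol barrier at ωB97M-V/def2-TZVP//B3LYP-D3(BJ)/ma-def2-SVP (with p functions on hydrogen) in a conductor-like polarizable continuum model of water, in electronic energy, above the minimum at the reactant end of the path.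

How far has C1-C5 come at the transition state? Early or late is judged here by the bond order: the breaking bond has come 64% of its way at the transition state (early under 40%, late over 60%), which makes it late; the place on the way, in per cent of the stretch, is a second measure.

Now look at C1-C5 again: once 74% of the stretch of the path in which the bonds change lies behind, the electronic energy at B3LYP-D3(BJ)/ma-def2-SVP (with p functions on hydrogen) in a conductor-like polarizable continuum model of water has come to 9.9 kcal/mol above the minimum at the reactant end of the path; C1-C5 measures 2.30 Å (bond order 0.17).

At 74% of that stretch the path is not yet at its end: the energy there lies 7.4 kcal/mol above the minimum at the product end of the path. For the whole step the calculation has a 2.5 kcal/mol reaction energy at B3LYP-D3(BJ)/ma-def2-SVP (with p functions on hydrogen) in a conductor-like polarizable continuum model of water, in electronic energy, between the minima at the two ends of the path.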